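Take the drawing as it stands, `C[C:5]#[N+:2][C-:8](Cl)[CH:3]=[CH2:1]>>C[C:5]1=[N:2][C:8](Cl)=[CH:3][CH2:1]1`, and read the groups off it. The step drawn here, read from left to right, is a 1,5-electrocyclisation of a C-vinyl nitrile ylide. What sits at the reacting atoms? C5 carries a methyl group, and C8 carries a chlorine atom and the vinyl group, whose outer end is the methylene carbon C1. On the left you have an open chain, the ylide, with a formal plus charge on N2 and a formal minus charge on C8. On the right you have a neutral molecule, a five-membered ring with one nitrogen atom in it. Which bond is new? C5-C1 forms, joining the nitrile carbon to the methylene end. And which bonds are gone? None breaks outright; what you see in the drawing are changes of order. C3-C1 drops to a single bond, C8-C3 rises to a double bond, and the carbon-nitrogen triple bond of the ylide appears as a double bond in the ring. A single level serves throughout, B3LYP-D3(BJ)/def2-SVP in the gas phase, for geometries and harmonic frequencies too; both reaction energies are differences between the reactant and the product, each at its lowest located minimum, product side less reactant side; in this class one molecule becomes another; 298.15 K, every species an ideal gas at 1 atm. This step's reaction energy: -41.9 kcal/mol in electronic energy, -38.6 kcal/mol in free energy; the correction is +3.3 kcal/mol. Zero-point energy and thermal enthalpy give +1.0 kcal/mol of the correction, the entropy term +2.3 kcal/mol. Across all classes, over 14,077 computed steps in which one molecule becomes another (none larger than 26 non-hydrogen atoms), the corrections have their median at 0.0 kcal/mol; -1.7 kcal/mol to +2.8 kcal/mol holds four in five; so a step of no known class is estimated by its electronic reaction energy unchanged, with 2.8 kcal/mol as the margin. Narrowed to this class (99 counted steps) the median correction is +3.4 kcal/mol and four in five fall between +2.6 kcal/mol and +4.0 kcal/mol; this step's own correction lies inside that range. With the class known, add 3.4 kcal/mol to a further step's electronic reaction energy to get the one in free energy, with a margin of 0.8 kcal/mol, that range's farthest reach from its median; the two margins come from how far the corrections scatter; the error of the level itself is in neither. This step by the coarser rule: -41.9 kcal/mol unchanged, against -38.6 kcal/mol from the calculation, a gap of 3.3 kcal/mol, outside that rule's margin of 2.8 kcal/mol. The class's rule yields -41.9 kcal/mol plus 3.4 kcal/mol, that is -38.5 kcal/mol, and leaves 0.1 kcal/mol to the computed -38.6 kcal/mol: inside the class's margin of 0.8 kcal/mol; the nearer estimate is the class's. B3LYP-D3(BJ)/def2-SVP puts this step's electronic reaction energy too high: on the same geometries ωB97M-V/def2-TZVP gives -52.0 kcal/mol.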